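Before anything happens, read the groups off the drawing: in `BrC=[C:8]=[O:9].C[C:7](F)=[C:5]=O>>C[C@@:7]1(F)/[C:8](=C\Br)[O:9][C:5]1=O` a bromine and a hydrogen sit on the carbon next to C8, while C7 carries a methyl group and a fluorine. As drawn, from left to right, this step is a [2+2] cycloaddition of two ketenes to a 4-alkylidene beta-lactone (the diketene type).

Which molecule is which? One reactant is `BrC=[C:8]=[O:9]`, a ketene whose terminal carbon bears the bromine and the hydrogen. Its C8 is the central carbon, double-bonded to that terminal carbon and to O9. The other reactant is `C[C:7](F)=[C:5]=O`, a ketene whose central carbon is C5, double-bonded to C7 and to its own oxygen. C7 is the terminal carbon here, and it bears no hydrogen.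

What do the two molecules do to each other? C7 of the fluorine-bearing ketene joins C8 of the bromine-bearing ketene, and C7-C8 is a new carbon-carbon bond. O9 of the bromine-bearing ketene joins C5 of the fluorine-bearing ketene, and C5-O9 is a new carbon-oxygen bond. Each ketene gives up one of its two double bonds: C7-C5 drops to a single bond, and C8-O9 drops to a single bond.

And what stands at the end? The product, `C[C@@:7]1(F)/[C:8](=C\Br)[O:9][C:5]1=O`, holds a new four-membered ring of C7, C8, O9 and C5. C7 is now a stereocentre, bearing the methyl group, the fluorine and the ring carbons C8 and C5. Outside the ring, C8 keeps its double bond to the carbon with the bromine, and C5 keeps its double bond to oxygen.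

Electronic energies in the gas phase, barriers from the separated molecules; both levels on geometries from B3LYP-D3(BJ)/def2-SVP. +2.6 kcal/mol: by so much this step's barrier moves from B3LYP-D3(BJ)/def2-SVP, 11.8 kcal/mol, to B3LYP-D3(BJ)/def2-TZVP, 14.4 kcal/mol. Among the 266 steps of its class computed alike the median move is +2.5 kcal/mol; between +1.2 kcal/mol and +3.4 kcal/mol lie eight of ten: this step lies inside that span. For a next step of this class computed alike: add the class's median to the barrier at B3LYP-D3(BJ)/def2-SVP and allow for 1.3 kcal/mol: so near the sum came to the barrier at B3LYP-D3(BJ)/def2-TZVP in eight of ten or more of these steps. Held against this step: the sum, 14.3 kcal/mol, lies 0.1 kcal/mol from the barrier at B3LYP-D3(BJ)/def2-TZVP, 14.4 kcal/mol: inside the allowance.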